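The methyl member: `C1C[N+:6]([O-:9])=[CH:3]C1.C/[CH:4]=[CH:1]/C>>C[C@@H:4]1[C@@H:3]2CCC[N:6]2[O:9][C@H:1]1C`. The trifluoromethyl member: `C1C[N+:6]([O-:9])=[CH:3]C1.C/[CH:4]=[CH:1]/C(F)(F)F>>C[C@H:4]1[C@H:3]2CCC[N:6]2[O:9][C@@H:1]1C(F)(F)F`. As drawn, from left to right, either reaction is a 1,3-dipolar cycloaddition of a nitrone to an alkene.

Same in the methyl member and the trifluoromethyl member: the nitrone, a five-membered ring of N6, C3 and three methylene carbons, with a double bond between C3 and N6. N6 carries the formal plus charge, and O9, with the formal minus charge, hangs on N6. So the three-atom unit that reacts is C3, N6, O9. The partner in each is an open-chain trans alkene, C4 double-bonded to C1, and C4 carries a methyl group in both. Two bonds form in each reaction: C3-C4 and O9-C1. C3-N6 drops to a single bond, C4-C1 drops to a single bond, and no pair of atoms comes apart. The one change: the group on C1 is methyl in the methyl member and trifluoromethyl in the trifluoromethyl member. That group sits directly on a reacting atom, C1, which takes the new bond to O9. Each product is a neutral fused bicycle: the old ring keeps its five atoms and shares C3-N6 with a new five-membered ring of C3, C4, C1, O9 and N6. In it C4 bears the methyl group, C1 bears the varied group, and C1, C3 and C4 are stereocentres.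

The two barriers have the same kind of zero: the separated molecules; at 1.0 kcal/mol or less a gap counts as too close to call; the barriers are given at B3LYP-D3(BJ)/def2-SVP, in the gas phase, all of them; the geometries come from B3LYP-D3(BJ)/def2-SVP for both kinds of energy, the harmonic frequencies from the same level; a free energy here means 298.15 K and an ideal gas at 1 atm for every molecule; two freely moving molecules have become one body at the saddle point, which trades translation and rotation for vibration, and the free energy counts this trade where the electronic energy does not. In electronic energy the barrier is 9.4 kcal/mol for the methyl member and 7.5 kcal/mol for the trifluoromethyl member, a gap of 1.9 kcal/mol with the trifluoromethyl member as the lower. For the methyl member the barrier in free energy is 23.4 kcal/mol, for the trifluoromethyl member it is 22.2 kcal/mol; the trifluoromethyl member's is the lower by 1.2 kcal/mol. From electronic energy to free energy the methyl member's barrier moves by +14.0 kcal/mol and the trifluoromethyl member's by +14.7 kcal/mol; the trifluoromethyl member's barrier less the methyl member's makes a gap of -1.9 kcal/mol before the change and of -1.2 kcal/mol after, a move of 0.7 kcal/mol. With 211 pairs of 286 reactions of this class counted, by size, the median move is 14.6 kcal/mol for a barrier and 0.5 kcal/mol for a gap, and eight gaps of ten move by 0.8 kcal/mol or less; the order that is called in electronic energy, in 136 pairs, stands in free energy in 116, is turned round in none and is too close to call in 20; this pair is among those counted. Where a further pair of the class comes in, the estimate of the gap in free energy is the gap in electronic energy, to within 0.8 kcal/mol in eight cases of ten; against a gap's 0.5 kcal/mol, a barrier's own median move is 14.6 kcal/mol: twice as much or more; these numbers are on the change of the kind of energy alone, not on how true the harmonic treatment is. For this pair the gap's move is 0.7 kcal/mol: within the 0.8 kcal/mol that covers eight cases of ten; and the order stands: the lower barrier is the trifluoromethyl member's in electronic energy and in free energy.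

How often such an estimate holds was counted on some computed cases of the class; for further cases it may hold less often.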